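`C[C@H:1]([CH2:7]C#N)[O:3][CH:2]=[O:8]>>C/[CH:1]=[CH:7]\C#N.[O:3]=[CH:2][OH:8]`

`CO[CH2:7][C@@H:1](C)[O:3][CH:2]=[O:8]>>CO/[CH:7]=[CH:1]\C.[O:3]=[CH:2][OH:8]`

Read from left to right, both reactions drawn here are of one class: each is an ester pyrolysis (syn elimination of an acid from a carboxylic or carbonic ester).

In the cyanomethyl member and the methoxymethyl member alike, the reactant is a formate ester: C1 carries a methyl group and O3, and O3 is bonded to the formyl carbon C2, whose carbonyl oxygen is O8. Both reactions change the same bonds. The H7-O8 bond forms, the H7-C7 bond breaks and the C1-O3 bond breaks; C7-C1 rises to a double bond, O3-C2 rises to a double bond and C2-O8 drops to a single bond. The six atoms C1, O3, C2, O8, H7 and C7 make up the ring of the transition state. The one group changed stands on C7, the methylene carbon joined to C1: a cyano group in the cyanomethyl member, a methoxy group in the methoxymethyl member. That group therefore sits directly on a reacting atom, the carbon that gives up H7, and next to C1. The products are formic acid, with the former H7 on O8, and an alkene with the methyl group on C1 and the changed group on C7.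

A gap is called only where it is larger than 1.0 kcal/mol; the energies at both levels rest on the geometries optimised at B3LYP-D3(BJ)/def2-SVP; a barrier means, for both members, the height above the reactant at its lowest located minimum; every barrier below is an electronic energy in the gas phase. For the cyanomethyl member the barrier at B3LYP-D3(BJ)/def2-SVP is 41.3 kcal/mol, for the methoxymethyl member it is 47.0 kcal/mol; between the two lies a gap of 5.7 kcal/mol, the cyanomethyl member being the lower. At ωB97M-V/def2-TZVP one finds a barrier of 46.2 kcal/mol for the cyanomethyl member and of 51.7 kcal/mol for the methoxymethyl member, a gap of 5.5 kcal/mol with the cyanomethyl member as the lower. The barriers move by +4.9 kcal/mol for the cyanomethyl member and by +4.7 kcal/mol for the methoxymethyl member between B3LYP-D3(BJ)/def2-SVP and ωB97M-V/def2-TZVP; the methoxymethyl member's barrier less the cyanomethyl member's makes a gap of +5.7 kcal/mol before the change and of +5.5 kcal/mol after, a move of 0.2 kcal/mol. Across 202 counted pairs of 216 reactions in this class, by size, the median move is 5.0 kcal/mol for a barrier and 0.6 kcal/mol for a gap, and eight gaps of ten move by 1.2 kcal/mol or less; the order that is called at B3LYP-D3(BJ)/def2-SVP, in 144 pairs, stands at ωB97M-V/def2-TZVP in 130, is turned round in none and is too close to call in 14; the class's count takes in this pair too. For a further pair of this class, carry the gap over from B3LYP-D3(BJ)/def2-SVP to ωB97M-V/def2-TZVP unchanged and allow 1.2 kcal/mol, which covers eight cases of ten; a single barrier is another matter: its median move, 5.0 kcal/mol, is at least twice the gap's, 0.6 kcal/mol; none of these numbers says how accurate either level is. This pair's own move of the gap, 0.2 kcal/mol, lies within the 1.2 kcal/mol that covers eight cases of ten; and the order stands: the lower barrier is the cyanomethyl member's at B3LYP-D3(BJ)/def2-SVP and at ωB97M-V/def2-TZVP.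

How often such an estimate holds was counted on some computed cases of the class; for further cases it may hold less often.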